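The forecaster thought first of a chain that must bend back on itself. In `C/[C:3](O)=[C:4](/O)[C:7](N)=[O:6]` the amide oxygen O6 sits on C7, C7 is joined to C4, and C4 is joined to C3, the carbon that bears the methyl group and a hydroxyl group. The product `C[C:3]1(O)[O:6][C:7](N)=[C:4]1O` holds a ring of four atoms, closed by the new bond C3-O6. No bond of the drawn reactant is broken.

What would a reader of the structures alone make of the cost? The forecaster reasoned that the barrier should come from forcing the conjugated chain into a ring of four atoms and from giving up the conjugation of the amide. It thought that the amino group on C7 would push electron density onto O6, and that the hydroxyl and methyl groups on C3 would steady positive character at that carbon. The forecaster expected these groups to temper the barrier somewhat. It judged that the closure should be markedly uphill, and it concluded that the transition state would be late. The forecaster expected the forming bond at that point to lie between a non-bonded contact and the final single bond.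

What has to be known first is where the saddle point lies. The calculation gives C3-O6 at 1.96 Å at the transition state, and the ring is closed with C3-O6 at 1.51 Å at the product end of the path. The stationary point carries a single imaginary frequency of 329i cm-1, and the path has a single stage.

How far has the bonding itself moved? A convention is needed here: the bond orders are of Wiberg's kind, in the IAO basis and the charges are IAO charges, at B3LYP-D3(BJ)/def2-SVP. The calculation gives C3-O6 with a bond order of 0.43 at the transition state, next to C4-C3 with a bond order of 1.07. Along the other side of the ring it finds C4-C7 with a bond order of 1.41 and C7-O6 with a bond order of 1.23. As a share of the whole change, C3-O6 has made 51% of its change in bond order.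

Does positive character build at C3? The calculation starts from C3 with a charge of 0.17 e at the reactant end of the path and O6 with a charge of -0.51 e. At the saddle point it finds C3 with a charge of 0.39 e at the transition state and O6 with a charge of -0.52 e.

Now the energies, and with them their convention: the level is ωB97M-V/def2-TZVP//B3LYP-D3(BJ)/def2-SVP in the gas phase and the energies are given in electronic energy, unless something else is named; a barrier is counted from the minimum at the reactant end of the path. The calculation gives a 54.3 kcal/mol barrier in electronic energy above the minimum at the reactant end of the path at ωB97M-V/def2-TZVP//B3LYP-D3(BJ)/def2-SVP in the gas phase. For the step from end to end it gives a reaction energy of 41.5 kcal/mol in electronic energy between the minima at the two ends of the path at ωB97M-V/def2-TZVP//B3LYP-D3(BJ)/def2-SVP in the gas phase.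

The guesses can now be taken one at a time. On the distance, the blind forecast of 2.00 Å for C3-O6 at the transition state came out 0.04 Å too long, which counts as a hit. On the place of the saddle point along the path, the blind forecast that the transition state would be late does not hold: the transition state is central. On the height of the climb, the blind forecast of 38.0 kcal/mol for the barrier in electronic energy above the minimum at the reactant end of the path at ωB97M-V/def2-TZVP//B3LYP-D3(BJ)/def2-SVP in the gas phase came out 16.3 kcal/mol too low.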